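`[c:6]12c(c(n(-c3cccc(N(C)C)c3)c[c:5]2[C:7]([N:4]2[C@H:1](C)CCC[CH2:2]2)=[O:3])=O)cc(OC)c(OC)c1`

The part that moves is the bond C7-N4, between the carbonyl carbon C7 and the piperidine nitrogen N4 of this molecule: `[c:6]12c(c(n(-c3cccc(N(C)C)c3)c[c:5]2[C:7]([N:4]2[C@H:1](C)CCC[CH2:2]2)=[O:3])=O)cc(OC)c(OC)c1`.

The motion is a rotation about the bond from carbon to nitrogen of a tertiary amide. On its carbon end, C7 also carries O3 and C5, a ring carbon of an isoquinolinone. C5 stands beside the ring-fusion carbon C6. The fused benzene ring holds a pair of methoxy groups, and the lactam nitrogen holds a phenyl group with a dimethylamino substituent. Behind both energies and geometries stands a neural network potential, OrbMol v2. On its nitrogen end, the bond meets a piperidine with unequal flanks: C2 is a methylene, while C1 is a stereocentre bearing a methyl group.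

The drawing leaves several questions open. Which flank of the piperidine lies on the side of O3 at each end of the motion? Does the bond C7-N4 keep its length through the turn? Does N4 stay trigonal or fold? Does the bond C5-C7 stay still while its neighbour turns? What does the passage cost, and do the end forms lie level?

A full answer takes the shape first and the energies after it. The flanks come first. The side of O3 is held by C2 in the form it leaves and by C1 in the form it reaches. The torsion O3-C7-N4-C2 runs from about 0° through 65° at the transition state to about 155°. At the saddle point the torsion O3-C7-N4-C1 comes to -65°; it is about -150° in the form it leaves and about -5° in the form it reaches. At the transition state C2 and C1 straddle the carbonyl plane and lean toward O3.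

Attention then passes to the turning bond and its nitrogen. C7-N4 moves from 1.37 Å in the form it leaves to 1.44 Å in the transition state and to 1.37 Å in the form it reaches. The angle sum at N4 goes from 355° in the form it leaves to about 340° at the saddle point and to 356° in the form it reaches. C7-O3 is 1.22 Å in the form it leaves, 1.21 Å in the transition state and 1.22 Å in the form it reaches.

The isoquinolinone side of C7 completes the shape. A turn about C5-C7 comes with the motion. In the form it leaves the twist about C5-C7 (zero when flat) is about 50°, at the transition state about 0°, in the form it reaches about 45°. At the transition state C7-C5 measures 1.48 Å; it is 1.50 Å in the form it leaves and 1.50 Å in the form it reaches.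

OrbMol v2 approximates ωB97M-V with def2-TZVPD. With the geometry in hand, the energies can follow. The zero is the starting form, in gas-phase electronic energy, where nothing else is named. The motion meets a barrier of 12.3 kcal/mol in electronic energy and a barrier of 12.5 kcal/mol in free energy (298 K, one atmosphere, low modes after Grimme). A single initial conformer underlies the barrier. The end minus the start comes to 0.6 kcal/mol in electronic energy, and the two count as level. The free energy of the step at 298 K comes to 0.4 kcal/mol. A limit on the search remains to be stated. Just one of the two paths over the top was followed.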